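Notes to self on the formyl shift in `C[C@H]1C[C@H]1CC=O`. The forecaster could see the two drawn structures, the list of bonds that change, and the level and medium. It could see no energy, no length and no bond order. The labelled reaction is `C[C@H:5]1C[C@H:4]1[CH2:7][CH:9]=O>>C[C@@H:5](C[CH:4]=[CH2:7])[CH:9]=O`.

What the drawing says: the reactant has a three-membered ring, with a methyl group on C5 and the side chain on C4. The side chain is the methylene C7 and the aldehyde carbon C9. On the way to `[CH2:7]=[CH:4]C[C@H:5](C)[CH:9]=O`, the ring bond C5-C4 breaks, C7-C9 breaks, and C5-C9 forms. C4-C7 rises to a double bond. The aldehyde group moves from C7 to C5, and the reacting atoms C5, C4, C7 and C9 make up a ring of four atoms at the transition state.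

Now the forecast. The forecaster pictured a four-centre shift of the formyl group across the opening ring. It reasoned that such a shift would lack a good orbital pathway for a tight arrangement. The forecaster concluded that the breaking bonds should both be long at the saddle point. It thought that opening the small ring would pay for part of the C5-C4 cleavage. The forecaster judged that the migrating acyl fragment would get little stabilisation, so that the C7-C9 cleavage should stay costly. The barrier was expected to lie above that of a six-electron pericyclic process, but it should stay below a plain homolysis of a carbon-carbon bond. For the geometry, the forecaster assumed that the two breaking bonds would stretch roughly equally. The forecaster reasoned that bond breaking and bond making would be comparably advanced, and that the profile would be steep on both sides. The saddle point should therefore be central.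

On to the computed geometry, bond by bond. The ring bond starts with C5-C4 measuring 1.51 Å at the reactant end of the path, and the optimised saddle point has C5-C4 measuring 2.04 Å at the transition state. The forecast of 2.15 Å for C5-C4 came out 0.11 Å too long, which counts as a hit. The side-chain bond begins as C7-C9 measuring 1.51 Å at the reactant end of the path and shows up as C7-C9 measuring 1.72 Å at the transition state. For this bond, the forecast of 2.22 Å for C7-C9 came out 0.50 Å too long. The two breaking bonds stretch less equally than the forecaster assumed, with C5-C4 stretched further than C7-C9. The new contact appears as C5-C9 measuring 1.99 Å, to be set against C5-C9 measuring 1.52 Å at the product end of the path.

Next, how far each bond has come. A convention to keep in mind: the bond orders are of Wiberg's kind, in the IAO basis and the charges are IAO charges, at B3LYP-D3(BJ)/def2-SVP. For the ring bond, C5-C4 has covered 74% of the way to its product bond order at the transition state. For the side-chain bond, C7-C9 has covered 32% of the way to its product bond order, and along the path C5-C4 changes before C7-C9. For the new bond, C5-C9 has covered 55% of the way to its product bond order at the transition state. As an overall figure, the three forming and breaking bonds have made 54% of their change in bond order on average. Where the saddle point lies on the path: the blind forecast that the transition state would be central holds: the saddle point is central.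

Energies come at the end of these notes. Convention: the level is ωB97M-V/def2-TZVP//B3LYP-D3(BJ)/def2-SVP in the gas phase and the energies are given in electronic energy, unless something else is named; a barrier is counted from the minimum at the reactant end of the path. Between the two ends the calculation finds a -4.1 kcal/mol reaction energy in electronic energy between the minima at the two ends of the path at ωB97M-V/def2-TZVP//B3LYP-D3(BJ)/def2-SVP in the gas phase. The climb comes out as a barrier of 70.9 kcal/mol in electronic energy above the minimum at the reactant end of the path at ωB97M-V/def2-TZVP//B3LYP-D3(BJ)/def2-SVP in the gas phase. The blind forecast of 46.0 kcal/mol for the barrier in electronic energy above the minimum at the reactant end of the path at ωB97M-V/def2-TZVP//B3LYP-D3(BJ)/def2-SVP in the gas phase came out 24.9 kcal/mol too low.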